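`CO[C:6]([CH:5]=[CH2:2])=[CH2:7].C/[N:4]=[CH:3]/C1CC1`

I start with the drawing. C6 carries a methoxy group, and its neighbours are C5 and C7. C7 is a bare methylene end. C5 leads on to C2, the other methylene end. In the second molecule, C3 carries a cyclopropyl group and N4 carries a methyl group. C3 and N4 share a double bond.

Written out, the step is `CO[C:6]([CH:5]=[CH2:2])=[CH2:7].C/[N:4]=[CH:3]/C1CC1>>CO[C:6]1=[CH:5][CH2:2][N:4](C)[C@H:3](C2CC2)[CH2:7]1`.

As drawn, from left to right, this step is a hetero-Diels-Alder reaction of a diene with a heterodienophile.

I commit to the bond list now. Two bonds form: C7-C3 and C2-N4. C3-N4 drops to a single bond. C5-C2 drops to a single bond, and so does C7-C6. C6-C5 rises to a double bond. The product holds a ring of six atoms. The saddle point is the endo one, with the cyclopropyl group as the reference.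

How hard should this be? The forecaster reasoned that the methoxy group on C6 should raise the donor character of the diene. The forecaster thought the neutral imine would be a weak electrophile. It reasoned that the pair should lack a strong push-pull match. And the energy released? The forecaster reasoned that turning pi bonds into sigma bonds should release plenty. It expected the lost diene conjugation to temper that release. It also expected the carbon-nitrogen pi bond to give less than an all-carbon case would.

Now I fix my terms: unless something else is named, an energy here is an electronic energy at ωB97M-V/def2-TZVP on geometries from B3LYP-D3(BJ)/def2-SVP in the gas phase and a barrier is counted from the separated molecules. I go to the saddle point. The climb is a barrier that comes to 27.7 kcal/mol above the separated molecules, in electronic energy at ωB97M-V/def2-TZVP//B3LYP-D3(BJ)/def2-SVP in the gas phase.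

The blind forecast of 24.0 kcal/mol for the barrier in electronic energy above the separated molecules at ωB97M-V/def2-TZVP//B3LYP-D3(BJ)/def2-SVP in the gas phase turned out 3.7 kcal/mol too low.

Now I move the zero. The two partners can also rest as a complex at the reactant end of the path. The same saddle point then has a barrier that comes to 30.6 kcal/mol above the complex of the two partners, in electronic energy at ωB97M-V/def2-TZVP//B3LYP-D3(BJ)/def2-SVP in the gas phase. I want the gap between the two zeros at the geometry's own level too. Counted from the complex of the two partners the barrier in electronic energy at B3LYP-D3(BJ)/def2-SVP in the gas phase is 4.5 kcal/mol higher than counted from the separated molecules. One caution: in a basis of this size each partner borrows the other's basis functions once the two are close, which lowers the complex and the transition state by a few kcal/mol against the separated molecules (basis-set superposition).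

That is the zero dealt with. Now I keep the structures and change the method.

Level after level on the same structures (the saddle point and the minima on both sides, from B3LYP-D3(BJ)/def2-SVP), the barrier in electronic energy above the separated molecules in the gas phase reads 21.6 kcal/mol at B3LYP-D3(BJ)/def2-SVP, 21.7 kcal/mol at B3LYP-D3(BJ)/6-31G(d), 25.6 kcal/mol at M06-2X/6-311+G(d,p), 28.6 kcal/mol at ωB97X-D/def2-TZVP and 27.7 kcal/mol at ωB97M-V/def2-TZVP. I take the shifts one at a time, starting with the same functional. Here, set against B3LYP-D3(BJ)/def2-SVP, B3LYP-D3(BJ)/6-31G(d)//B3LYP-D3(BJ)/def2-SVP moves the barrier, counted from the separated molecules, by 0.1 kcal/mol: the two values count as about the same; both barriers are in electronic energy in the gas phase. I go on to the second functional. Here, set against B3LYP-D3(BJ)/def2-SVP, M06-2X/6-311+G(d,p)//B3LYP-D3(BJ)/def2-SVP raises the barrier, counted from the separated molecules, by 4.0 kcal/mol; both barriers are in electronic energy in the gas phase. One functional remains. Here, set against B3LYP-D3(BJ)/def2-SVP, ωB97X-D/def2-TZVP//B3LYP-D3(BJ)/def2-SVP raises the barrier, counted from the separated molecules, by 7.0 kcal/mol; both barriers are in electronic energy in the gas phase.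

Where does the step lead? I land on a reaction energy that comes to -33.0 kcal/mol between the separate, relaxed molecules of the two sides, in electronic energy at ωB97M-V/def2-TZVP//B3LYP-D3(BJ)/def2-SVP in the gas phase.

The blind forecast of -31.0 kcal/mol for the reaction energy in electronic energy between the separate, relaxed molecules of the two sides at ωB97M-V/def2-TZVP//B3LYP-D3(BJ)/def2-SVP in the gas phase turned out 2.0 kcal/mol too high, which counts as a hit.

I also find a reaction energy that comes to -19.2 kcal/mol between the minima at the two ends of the path, in electronic energy at ωB97M-V/def2-TZVP//B3LYP-D3(BJ)/def2-SVP in the gas phase.

The geometry's own level has a reaction energy that comes to -18.1 kcal/mol between the minima at the two ends of the path, in electronic energy at B3LYP-D3(BJ)/def2-SVP in the gas phase.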